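The bonds to be made and broken are named by the labels in this reaction: `c1cc([C:9]([CH:2]=[CH2:5])=[N+:1]=[N-:7])co1>>c1cc([C:9]2=[CH:2][CH2:5][N:7]=[N:1]2)co1`. As drawn, from left to right, this step is a 1,5-electrocyclisation of a vinyldiazo compound to a 3H-pyrazole.

The one bond to make is C5-N7, which joins the terminal carbon of the vinyl group to the terminal nitrogen of the diazo group. No bond has to break outright. Three further bonds change as drawn: C2-C9 rises to a double bond, and C5-C2 and N1-C9 each drop to a single bond. N1-N7 is drawn as a double bond in both structures.

The reactant is one molecule, and everything turns on C9. That carbon bears no hydrogen and holds three groups: the diazo group through N1, the vinyl group through C2, and a furan ring. The ring has four carbons and one oxygen, and it is attached through a carbon that is not next to the oxygen. None of its atoms carries a label, and none of its bonds is among those that change. C2 bears one hydrogen and C5 bears two. N1 carries the formal positive charge and N7 the formal negative charge, and N7 is bonded to N1 alone. Read along the labels, N7, N1, C9, C2 and C5 make an open chain of five atoms, so a bond between its two ends closes a ring.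

The product is again one molecule, with a new five-membered ring of those five atoms. C5 is now a methylene carbon between C2 and N7, the furan ring stays on C9, and neither nitrogen carries a formal charge.

Both barriers are electronic energies in the gas phase, counted from the reactant at its lowest located minimum, on geometries from B3LYP-D3(BJ)/def2-SVP. 23.9 kcal/mol at B3LYP/def2-SVP, 23.5 kcal/mol at B3LYP-D3(BJ)/def2-SVP: this step's barrier moves by -0.4 kcal/mol between the two. In its class, 54 steps computed alike, the same change comes to -0.3 kcal/mol in the median and to between -0.7 kcal/mol and -0.1 kcal/mol in eight of ten: this step lies inside that span. A small median move, -0.3 kcal/mol: what counts on a next step of this class computed alike is the allowance, 0.4 kcal/mol around the barrier at B3LYP/def2-SVP with the median added: it held in eight of ten or more of these steps. On this step itself 23.9 kcal/mol with the median added gives 23.6 kcal/mol, 0.1 kcal/mol from the 23.5 kcal/mol at B3LYP-D3(BJ)/def2-SVP: within that allowance; taken as it is, the barrier at B3LYP/def2-SVP misses that at B3LYP-D3(BJ)/def2-SVP by 0.4 kcal/mol; this step is itself among the 54 steps counted.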